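Drawn step, and the groups around the reacting atoms: `COC(=O)[C:4]1=[C:2](c2ccoc2)[C@@H:5]2CC[C@H:9]1[C:8]2=[O:3]>>COC(=O)[C:4]1=[CH:9]CC[CH:5]=[C:2]1c1ccoc1.[C-:8]#[O+:3]`. On the left, C8 is a ketone carbon, double-bonded to O3, and it bridges C5 and C9, two ring carbons with one hydrogen each. Two methylene groups link C5 and C9 as well. C2 and C4 are joined by a double bond. C4 carries the methyl ester group and is bonded to C9; C2 carries the furan ring and is bonded to C5. On the right stand a ring of six carbons and carbon monoxide.

The step drawn here, read from left to right, is a cheletropic loss of carbon monoxide from a cyclic ketone to a diene.

Bookkeeping from the drawing: C5-C8 breaks and C9-C8 breaks, so two bonds break and none forms. C5-C2 rises to a double bond, C4-C9 rises to a double bond, C2-C4 drops to a single bond, and C8-O3 rises to a triple bond.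

The saddle point and the minima on both sides were optimised at B3LYP-D3(BJ)/def2-SVP in the gas phase; every other level here is a single point on those geometries. Open questions for my later self: how high is the barrier at the geometry's own level, what does each single point give for the same saddle point, and what does the reaction energy come to at each level?

Convention for these notes: barriers are counted from the reactant at its lowest located minimum; unless something else is named they are given in electronic energy, in the gas phase, at B3LYP-D3(BJ)/def2-SVP.

The geometry's own level has a 40.5 kcal/mol barrier in electronic energy above the reactant at its lowest located minimum at B3LYP-D3(BJ)/def2-SVP in the gas phase. The first single point on this basis set has a 41.8 kcal/mol barrier in electronic energy above the reactant at its lowest located minimum at B3LYP/def2-SVP//B3LYP-D3(BJ)/def2-SVP in the gas phase. The second single point on this basis set has a 47.2 kcal/mol barrier in electronic energy above the reactant at its lowest located minimum at PBE0-D3(BJ)/def2-SVP//B3LYP-D3(BJ)/def2-SVP in the gas phase. Two levels with other basis sets remain, and the next one shows a 39.0 kcal/mol barrier in electronic energy above the reactant at its lowest located minimum at M06-2X/def2-TZVP//B3LYP-D3(BJ)/def2-SVP in the gas phase. The final single point shows a 44.1 kcal/mol barrier in electronic energy above the reactant at its lowest located minimum at ωB97X-D/6-311+G(d,p)//B3LYP-D3(BJ)/def2-SVP in the gas phase.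

Now the reaction energies, in the same order of levels. Start from the geometry's own level, with a reaction energy in electronic energy between the separate, relaxed molecules of the two sides at B3LYP-D3(BJ)/def2-SVP in the gas phase that comes to 17.9 kcal/mol. Next on the list is a reaction energy in electronic energy between the separate, relaxed molecules of the two sides at B3LYP/def2-SVP//B3LYP-D3(BJ)/def2-SVP in the gas phase that comes to 14.3 kcal/mol. Then comes a reaction energy in electronic energy between the separate, relaxed molecules of the two sides at PBE0-D3(BJ)/def2-SVP//B3LYP-D3(BJ)/def2-SVP in the gas phase that comes to 28.3 kcal/mol. Turning to the other basis sets, there is a reaction energy in electronic energy between the separate, relaxed molecules of the two sides at M06-2X/def2-TZVP//B3LYP-D3(BJ)/def2-SVP in the gas phase that comes to 9.9 kcal/mol. The list closes with a reaction energy in electronic energy between the separate, relaxed molecules of the two sides at ωB97X-D/6-311+G(d,p)//B3LYP-D3(BJ)/def2-SVP in the gas phase that comes to 15.6 kcal/mol.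

Back to the barrier, for the remaining question: how far does each single point stand from the geometry's own level? On the same basis set, set against B3LYP-D3(BJ)/def2-SVP, B3LYP/def2-SVP//B3LYP-D3(BJ)/def2-SVP raises the barrier, counted from the reactant at its lowest located minimum, by 1.3 kcal/mol, both in electronic energy in the gas phase. Still on that basis set, set against B3LYP-D3(BJ)/def2-SVP, PBE0-D3(BJ)/def2-SVP//B3LYP-D3(BJ)/def2-SVP raises the barrier, counted from the reactant at its lowest located minimum, by 6.7 kcal/mol, both in electronic energy in the gas phase. With the next basis set, set against B3LYP-D3(BJ)/def2-SVP, M06-2X/def2-TZVP//B3LYP-D3(BJ)/def2-SVP lowers the barrier, counted from the reactant at its lowest located minimum, by 1.5 kcal/mol, both in electronic energy in the gas phase. And for the final level, set against B3LYP-D3(BJ)/def2-SVP, ωB97X-D/6-311+G(d,p)//B3LYP-D3(BJ)/def2-SVP raises the barrier, counted from the reactant at its lowest located minimum, by 3.6 kcal/mol, both in electronic energy in the gas phase.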